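When you swap the group on the carbon of a nitrile sulfide, how much of the barrier to ring formation with a sulfonyl cyanide actually moves?

I start from the drawing, as I do with any ring-forming step. Here is the methyl member, with labels on the reacting atoms: `C[C:7]#[N+:3][S-:5].CCS(=O)(=O)[C:1]#[N:6]>>CCS(=O)(=O)[c:1]1[s:5][n:3][c:7](C)[n:6]1`. Two bonds form, C7-N6 and S5-C1. The sulfur end of the nitrile sulfide goes to the cyano carbon of the partner, and its carbon end goes to the cyano nitrogen. The product `CCS(=O)(=O)[c:1]1[n:6][c:7](C)[n:3][s:5]1` is drawn with a five-membered ring of one sulfur, two nitrogens and two carbons. All four members run this same reaction with the same partner, `CCS(=O)(=O)[C:1]#[N:6]`, and the ethylsulfonyl group on C1 is the same in every one.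

The one thing that changes is the group on C7. In `C[C:7]#[N+:3][S-:5]` it is methyl, in `FC(F)(F)[C:7]#[N+:3][S-:5]` trifluoromethyl, in `FC(F)[C:7]#[N+:3][S-:5]` difluoromethyl, and in `[CH:7]#[N+:3][S-:5]` hydrogen. That group sits directly on an atom that takes up a new bond, and it lies at the opposite end of the nitrile sulfide from the sulfur. Sorting by the drawings, three members put a carbon on C7 and the hydrogen member does not. Of those three, two carry fluorine and the methyl member carries none.

So how high is the climb? The level is ωB97M-V/def2-TZVP//B3LYP-D3(BJ)/def2-SVP in the gas phase and the energies are given in electronic energy, unless something else is named; a barrier is counted from the separated molecules. Put the difluoromethyl and hydrogen members side by side, and in the calculation the barrier in electronic energy above the separated molecules at ωB97M-V/def2-TZVP//B3LYP-D3(BJ)/def2-SVP in the gas phase for the difluoromethyl member, -0.4 kcal/mol, is lower than that for the hydrogen member, 1.3 kcal/mol. For the remaining pair, the computed result is that the barrier in electronic energy above the separated molecules at ωB97M-V/def2-TZVP//B3LYP-D3(BJ)/def2-SVP in the gas phase for the trifluoromethyl member, 0.3 kcal/mol, is higher than that for the methyl member, -1.1 kcal/mol. All four members lie within a range of 2.4 kcal/mol between the lowest and the highest value of the barrier in electronic energy above the separated molecules at ωB97M-V/def2-TZVP//B3LYP-D3(BJ)/def2-SVP in the gas phase in the series.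

Next, the energy of the whole reaction for each member. In the calculation, in rising order of the reaction energy in electronic energy between the separate, relaxed molecules of the two sides at ωB97M-V/def2-TZVP//B3LYP-D3(BJ)/def2-SVP in the gas phase: the trifluoromethyl member, -73.7 kcal/mol; the difluoromethyl member, -72.0 kcal/mol; the hydrogen member, -67.9 kcal/mol; the methyl member, -65.2 kcal/mol. Does the reaction energy go along with the barrier here?

Among the four members, in two of the three pairs that differ in both, the lower barrier in electronic energy above the separated molecules at ωB97M-V/def2-TZVP//B3LYP-D3(BJ)/def2-SVP in the gas phase goes with the higher reaction energy between the separate, relaxed molecules of the two sides, in the other one with the lower: the two do not go one way together.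

Next comes the geometry of the transition state. C7-N6 is a bond that starts at the atom bearing the group. In the optimised structures, in rising order of the length of C7-N6 at the transition state: the trifluoromethyl member, 2.29 Å, and the difluoromethyl member, 2.31 Å, and the hydrogen member, 2.32 Å, about the same; the methyl member, 2.37 Å.

The last thing to look at is the bonding itself. By bond order is meant the Wiberg bond order in the IAO basis, at B3LYP-D3(BJ)/def2-SVP. How far have the two new bonds come at the transition state? From the calculation, the transition state is early in all four members. Take the methyl member: C7-N6 stands at 12% of its change in bond order at the transition state of the methyl member, and S5-C1 stands at 23% of its change in bond order. Now the trifluoromethyl member: C7-N6 stands at 13% of its change in bond order at the transition state of the trifluoromethyl member, and S5-C1 stands at 18% of its change in bond order.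

How evenly do the two bonds go in each case? The calculation has a synchronicity of 0.68 at the transition state of the methyl member and a synchronicity of 0.84 at the transition state of the trifluoromethyl member. Beside these stand a synchronicity of 0.78 at the transition state of the difluoromethyl member and a synchronicity of 0.80 at the transition state of the hydrogen member.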